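`c1cc([C@@H:3]2[C@@H:1]3[CH:10]=[CH:2][C@@H:8]([CH:7]=[CH:11]3)[CH2:4]2)co1`

What exactly is "the barrier" of this step, when several numbers can be quoted for the same saddle point?

Let us begin with the drawing and see what sits where. C1 and C8 are the two bridgeheads of the cage, and three bridges tie them to each other. C10 and C2 form one alkene bridge, C11 and C7 form a second, and C3 and C4 form the saturated third. C3 carries the furan ring, and C4 is a plain methylene end joined to C8. The whole reaction is `c1cc([C@@H:3]2[C@@H:1]3[CH:10]=[CH:2][C@@H:8]([CH:7]=[CH:11]3)[CH2:4]2)co1>>[cH:2]1[cH:10][cH:1][cH:11][cH:7][cH:8]1.c1cc([CH:3]=[CH2:4])co1`. Reading across, C1-C3 and C8-C4 break, and C4-C3 rises to a double bond. The carbons C1, C10, C2, C8, C7 and C11 end up in benzene, and the furan ring leaves on the new alkene. The step drawn here, read from left to right, is a retro-Diels-Alder loss of an alkene from a bicyclooctadiene to an arene.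

Before any number, take the structures alone, as a forecaster did. The forecaster reasoned that the gain from forming benzene should outweigh the loss of two sigma bonds, so the reaction energy should be negative. The barrier was expected to stay demanding, since two strong sigma bonds would have to stretch before that gain appeared. The forecaster thought that the furan ring on C3 would lower the barrier slightly against the parent cage.

Now for a number, and a number needs its terms. Unless something else is named, an energy here is an electronic energy at ωB97M-V/def2-TZVP on geometries from B3LYP-D3(BJ)/def2-SVP in the gas phase, and a barrier is counted from the reactant at its lowest located minimum. For this step the calculation finds a barrier in electronic energy above the reactant at its lowest located minimum at ωB97M-V/def2-TZVP//B3LYP-D3(BJ)/def2-SVP in the gas phase that comes to 33.0 kcal/mol. The blind forecast of 34.0 kcal/mol for the barrier in electronic energy above the reactant at its lowest located minimum at ωB97M-V/def2-TZVP//B3LYP-D3(BJ)/def2-SVP in the gas phase lies 1.0 kcal/mol over the calculated value and counts as a hit.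

That answers your question for one convention. One saddle point can carry several numbers, though, and the thing to vary here is the level of theory. Keeping the structures of the saddle point and of the minima on both sides as B3LYP-D3(BJ)/def2-SVP gave them, the barrier in electronic energy above the reactant at its lowest located minimum in the gas phase is 25.0 kcal/mol at B3LYP-D3(BJ)/def2-SVP, 22.7 kcal/mol at B3LYP-D3(BJ)/def2-TZVP, 31.4 kcal/mol at M06-2X/6-31G(d), 29.5 kcal/mol at M06-2X/def2-TZVP and 33.0 kcal/mol at ωB97M-V/def2-TZVP. Each of these can also be read as a shift from the level that supplied the geometries. Going from B3LYP-D3(BJ)/def2-SVP to B3LYP-D3(BJ)/def2-TZVP//B3LYP-D3(BJ)/def2-SVP, in electronic energy in the gas phase, lowers the barrier, counted from the reactant at its lowest located minimum, by 2.2 kcal/mol. For the remaining pair, going from B3LYP-D3(BJ)/def2-SVP to M06-2X/6-31G(d)//B3LYP-D3(BJ)/def2-SVP, in electronic energy in the gas phase, raises the barrier, counted from the reactant at its lowest located minimum, by 6.5 kcal/mol, and going from B3LYP-D3(BJ)/def2-SVP to M06-2X/def2-TZVP//B3LYP-D3(BJ)/def2-SVP, in electronic energy in the gas phase, raises the barrier, counted from the reactant at its lowest located minimum, by 4.5 kcal/mol.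

Last comes the question of where the step leads. The step has a reaction energy of -6.9 kcal/mol in electronic energy between the minima at the two ends of the path at ωB97M-V/def2-TZVP//B3LYP-D3(BJ)/def2-SVP in the gas phase. It shows a reaction energy of -13.5 kcal/mol in electronic energy between the minima at the two ends of the path at B3LYP-D3(BJ)/def2-SVP in the gas phase. It also has a reaction energy of -3.5 kcal/mol in electronic energy between the separate, relaxed molecules of the two sides at ωB97M-V/def2-TZVP//B3LYP-D3(BJ)/def2-SVP in the gas phase. The blind forecast of -17.0 kcal/mol for the reaction energy in electronic energy between the separate, relaxed molecules of the two sides at ωB97M-V/def2-TZVP//B3LYP-D3(BJ)/def2-SVP in the gas phase lies 13.5 kcal/mol under the calculated value.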